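`N[CH:5]1[O:9][CH2:7][O:8]1`

A: Two bonds have to go: C5-O8 breaks and C7-O9 breaks. Nothing new forms between the fragments.

B: Show me the ring they sit in.

A: The reactant is `N[CH:5]1[O:9][CH2:7][O:8]1`, a four-membered ring of two carbons and two oxygens in alternation, with the amino group on C5. Both oxygens are bonded to both ring carbons.

B: So cutting those two bonds leaves two pieces, each with one carbon and one oxygen from the ring?

A: Yes. C5 keeps O9, and C5-O9 rises to a double bond; that gives `N[CH:5]=[O:9]`, still carrying the nitrogen. C7 keeps O8, and C7-O8 rises to a double bond, which gives `[O:8]=[CH2:7]`. At the saddle point the reacting atoms form a ring of four atoms.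

B: Where do the geometries come from?

A: The saddle point and the minima on both sides of it were optimised once; every other level is a single point on those structures. As a convention, the level is B3LYP-D3(BJ)/def2-SVP in the gas phase and the energies are given in electronic energy, unless something else is named; a barrier is counted from the minimum at the reactant end of the path.

B: Then the open questions are these. How high is the barrier at the geometry's own level? What does each of the other levels make of that same saddle point? And what does the dispersion term contribute?

A: Barriers to begin with: keeping the structures of the saddle point and of the minima on both sides as B3LYP-D3(BJ)/def2-SVP gave them, the barrier in electronic energy above the minimum at the reactant end of the path in the gas phase is 22.0 kcal/mol at B3LYP-D3(BJ)/def2-SVP, 22.2 kcal/mol at B3LYP/def2-SVP, 26.0 kcal/mol at M06-2X/def2-TZVP and 23.7 kcal/mol at ωB97M-V/def2-TZVP.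

B: And the reaction energies, in the same order of levels?

A: At the level of the geometry the cleavage has a -18.6 kcal/mol reaction energy in electronic energy between the minima at the two ends of the path at B3LYP-D3(BJ)/def2-SVP in the gas phase. With the dispersion term left out, the computed value is a -18.9 kcal/mol reaction energy in electronic energy between the minima at the two ends of the path at B3LYP/def2-SVP//B3LYP-D3(BJ)/def2-SVP in the gas phase. The next level in line yields a -12.6 kcal/mol reaction energy in electronic energy between the minima at the two ends of the path at M06-2X/def2-TZVP//B3LYP-D3(BJ)/def2-SVP in the gas phase. The remaining one yields a -14.1 kcal/mol reaction energy in electronic energy between the minima at the two ends of the path at ωB97M-V/def2-TZVP//B3LYP-D3(BJ)/def2-SVP in the gas phase.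

B: Now the shifts of the barrier against the geometry's own level. What of the dispersion term?

A: At B3LYP-D3(BJ)/def2-SVP, in electronic energy, the D3(BJ) dispersion term moves the barrier, counted from the minimum at the reactant end of the path, by 0.1 kcal/mol, which counts as about the same.

B: And the two levels with the other basis set?

A: For one of them, set against B3LYP-D3(BJ)/def2-SVP, M06-2X/def2-TZVP//B3LYP-D3(BJ)/def2-SVP raises the barrier, counted from the minimum at the reactant end of the path, by 4.0 kcal/mol, both in electronic energy in the gas phase.

B: The other?

A: There, set against B3LYP-D3(BJ)/def2-SVP, ωB97M-V/def2-TZVP//B3LYP-D3(BJ)/def2-SVP raises the barrier, counted from the minimum at the reactant end of the path, by 1.6 kcal/mol, both in electronic energy in the gas phase.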